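`[CH:9]#[N+:8][O-:6].CN(C)/[CH:3]=[CH:2]/C=O`

C9-C2 forms and O6-C3 forms: these are the two new bonds of the step, and each joins an atom of one molecule to an atom of the other. C2-C3 drops to a single bond. C9-N8, a triple bond in the drawn reactant, drops to a double bond. Nothing comes apart in the drawing: every atom of both molecules reappears in the one product.

The first molecule, `[CH:9]#[N+:8][O-:6]`, is a linear three-atom chain of C9, N8 and O6. C9 carries a single hydrogen as its only substituent, N8 bears a formal positive charge, and O6 bears a formal negative charge. The second molecule, `CN(C)/[CH:3]=[CH:2]/C=O`, is drawn as the (E) isomer. C3 carries one hydrogen and a dimethylamino group, attached through its nitrogen. C2 carries one hydrogen and a formyl group, attached through its carbonyl carbon. The two groups therefore stand on neighbouring carbons of the reacting double bond, and the pairing as drawn puts O6 on the amino-bearing carbon and C9 on the formyl-bearing carbon.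

At the transition state, C9, N8, O6, C3 and C2 form a ring of five atoms, and the formyl group's carbonyl is s-trans to the reacting double bond.

The product, `CN(C)[C@@H:3]1[O:6][N:8]=[CH:9][C@H:2]1C=O`, contains a five-membered ring of three carbons, one nitrogen and one oxygen, and the formal charges are gone. The dimethylamino group stays on C3, now a ring carbon bonded to O6 and C2. The formyl group stays on C2, now a ring carbon bonded to C3 and C9. C9 keeps its hydrogen and is double-bonded to N8, and N8 is bonded to O6. C3 and C2 are both stereocentres in the drawn product.

40 reactions that we have computed ourselves make up a card of this reaction's class: each, as drawn, a 1,3-dipolar cycloaddition of a nitrile oxide to an alkene, each with a path that joins its two ends; all of them pair a nitrile oxide with an (E)-1,2-disubstituted alkene, come from parent structures in which the group on the nitrile oxide's carbon and the (E) group on the beta carbon of the enal are varied, and have 9 to 11 non-hydrogen atoms in all. Energies are electronic energies at ωB97M-V/def2-TZVP//B3LYP-D3(BJ)/def2-SVP in the gas phase; a barrier counts from the separated molecules. Eight of ten barriers of the card lie between 8.7 kcal/mol and 16.8 kcal/mol; the median is 11.9 kcal/mol. As an estimate for a member left out, the median of the others has a mean absolute error of 2.6 kcal/mol; for 45% of the members it lies within two kcal/mol. For this reaction the estimate, the median of the other members, is 11.9 kcal/mol. Calculated, the barrier is 10.9 kcal/mol. Among the card's barriers this one lies inside the span that holds eight of ten. The estimate is 1.0 kcal/mol too high; this miss is smaller than the card's mean error, 2.6 kcal/mol. At the saddle point, C9-C2 measures 2.07 Å to 2.26 Å in eight of ten of the card's reactions, 2.17 Å by the card's estimate and 2.11 Å in the calculation; O6-C3 measures 2.21 Å to 2.47 Å in eight of ten of the card's reactions, 2.35 Å by the card's estimate and 2.57 Å in the calculation. Judged by how far the bond changes have come, the transition state is early.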